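Which bonds have to be made and broken in `C[S@](=O)[CH2:6][CH2:9][O:8][C:2](C)=[O:7]>>C[C:2]([OH:7])=[O:8].C[S@](=O)[CH:6]=[CH2:9]`? H6-O7 forms, while H6-C6 and C9-O8 break. That makes one new bond and two lost ones, and three other bonds change their order in the same step.

As drawn, from left to right, this step is an ester pyrolysis (syn elimination of an acid from a carboxylic or carbonic ester).

What are the molecules on each side? The reactant `CC(=O)OCC[S@](C)=O` is an acetate ester whose alcohol part is a two-carbon chain ending in a methyl sulfoxide. On the right stand acetic acid, `CC(=O)O`, and methyl vinyl sulfoxide, `C=C[S@](C)=O`. The sulfur is a stereocentre, and it carries its methyl group and its oxygen through the step untouched.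

Where does the hydrogen start and where does it end? H6 starts on C6, the chain carbon bonded to sulfur, and ends on O7, the carbonyl oxygen of the ester. The path of this atom runs from the chain across to the acetyl group, and C6 keeps its other hydrogen.

What becomes of the oxygen atoms? O8 is the ester oxygen that links C9 to C2. Once C9-O8 has broken, O8 stays on C2 alone, and O8-C2 rises to a double bond. C2-O7 drops to a single bond. The two oxygens of the acetoxy group thus trade roles: the carbonyl oxygen of the ester becomes the hydroxyl oxygen of the acid, and the ester oxygen becomes its carbonyl oxygen.

What becomes of the chain? C6-C9 rises to a double bond, and the two carbons leave as the vinyl group of the sulfoxide.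

What do the reacting atoms bear? C6 bears the methylsulfinyl group and one hydrogen besides H6. C9 bears two hydrogens besides O8, and so it is a plain methylene carbon. C2 bears a methyl group. The sulfinyl group therefore sits on the carbon that gives up the hydrogen, next to the carbon that gives up the oxygen.

What shape do these atoms take on the way? In the calculation, H6, C6, C9, O8, C2 and O7 form a ring of six atoms at the saddle point.

How far a bond has come means the share that it has made of its change in Wiberg bond order between the path's two ends; energies are electronic, at B3LYP-D3(BJ)/def2-SVP, in the gas phase, counted from the minimum at the reactant end of the path. The step has a barrier of 45.1 kcal/mol and a reaction energy of +12.7 kcal/mol. At the saddle point H6-O7 measures 1.15 Å (bond order 0.50), H6-C6 measures 1.48 Å (bond order 0.34) and C9-O8 measures 1.79 Å (bond order 0.52).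

At the saddle point the three forming and breaking bonds have come 56% of their way on the mean; its class, 54 steps computed alike, has a median of 53%, with eight of ten from 50% to 55%: this step lies at the upper edge of that span. These steps split at their median reaction energy, +9.6 kcal/mol: the less uphill half has its saddle points at a median of 52%, the other half at 54%: in this class the two halves do not part clearly; this step is of the more uphill half. Beside two other classes computed alike, from the most downhill on, each with its median reaction energy and the median of how far the bonds have come at its saddle points: a retro-Diels-Alder loss of dinitrogen from the bicyclic adduct of an azine and an alkene, 196 steps: -35.2 kcal/mol, 39%; a loss of carbon dioxide from a beta-lactone ([2+2] cycloreversion to an alkene), 142 steps: -14.7 kcal/mol, 59%; this step's class, 54 steps: +9.6 kcal/mol, 53%.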